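`[CH:7]#[N+:2][CH2-:8].COC(=O)[CH:4]=[CH2:3]>>COC(=O)[C@H:4]1[CH2:8][N:2]=[CH:7][CH2:3]1`

`[CH:7]#[N+:2][CH2-:8].C[Si](C)(C)O[CH:4]=[CH2:3]>>C[Si](C)(C)O[C@H:4]1[CH2:8][N:2]=[CH:7][CH2:3]1`

The pair shown is made of two reactions of a single class: each time, from left to right as drawn, a 1,3-dipolar cycloaddition of a nitrile ylide to an alkene.

The methoxycarbonyl member and the trimethylsiloxy member share one molecule on the left-hand side: a three-atom chain of C7, N2 and C8, drawn with a triple bond on the C7 side, a positive formal charge on N2 and a negative formal charge on the methylene carbon C8. The other molecule on each left-hand side is an alkene, with a terminal methylene carbon C3 double-bonded to C4. The right-hand side of each reaction is one molecule built on a five-membered ring. Its ring atoms, in sequence, are C3, C4, C8, N2 and C7. In both members the bonds C7-C3 and C8-C4 form, and C3-C4 drops to a single bond. The triple bond of the chain appears as a carbon-nitrogen double bond in the ring, and the two formal charges are gone. The one group that is changed stands on C4: a methoxycarbonyl group, attached through its carbonyl carbon, in the methoxycarbonyl member, and a trimethylsiloxy group, attached through its oxygen, in the trimethylsiloxy member. On the left-hand side it sits on an alkene carbon and on the right-hand side on a ring carbon, in both places directly on an atom whose bonds change.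

One definition serves both members: right-hand side less left-hand side, taken between the separate, relaxed molecules of the two sides; lower means further towards the negative; at 1.0 kcal/mol or less apart, two reaction energies are too close to call; the structures of reactants and products were optimised once, at B3LYP-D3(BJ)/def2-SVP, and their harmonic frequencies come from that level too; the level B3LYP-D3(BJ)/def2-SVP and the gas phase are common to the four reaction energies; free energy is meant at 298.15 K, with each molecule as an ideal gas at 1 atm; where two molecules become one, the free motion of two is traded for vibration in one, and the entropy so lost puts the reaction energy in free energy above the electronic one.

In electronic energy the methoxycarbonyl member shows a reaction energy of -70.2 kcal/mol, the trimethylsiloxy member one of -68.3 kcal/mol: a difference of 1.9 kcal/mol, and the methoxycarbonyl member lies lower.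

In free energy the reaction energy of the methoxycarbonyl member is -52.0 kcal/mol and that of the trimethylsiloxy member -47.6 kcal/mol: the methoxycarbonyl member is lower in reaction energy by 4.4 kcal/mol.

Subtracting the methoxycarbonyl member's reaction energy from the trimethylsiloxy member's gives the energy of a formal exchange: the trimethylsiloxy member's reaction forwards, the methoxycarbonyl member's backwards.

From electronic energy to free energy, +18.2 kcal/mol is the shift of the methoxycarbonyl member's reaction energy and +20.7 kcal/mol that of the trimethylsiloxy member's: the difference goes from +1.9 kcal/mol to +4.4 kcal/mol, a change of 2.5 kcal/mol.

For this class the count runs over 328 pairs, which draw on 315 reactions: this change of the kind of energy shifts a reaction energy by 19.5 kcal/mol and the difference within a pair by 0.5 kcal/mol, median sizes; in eight pairs out of ten the difference changes by at most 0.9 kcal/mol; a lower member is named in electronic energy in 225 pairs; in free energy that member stays lower in 198, gives way in none, and the call is too close in 27; the pairs counted for the class include this pair.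

If a further pair from the class is to be judged, no correction is applied: the difference in electronic energy is taken over in free energy, and eight times out of ten that misses by 0.9 kcal/mol or less; the lower member stays the lower in 198 of 225 pairs that can be ranked; a difference changes by 0.5 kcal/mol in the median, a reaction energy on its own shifts by 19.5 kcal/mol: at least twice as much; the counts compare one setting with the other and give no verdict on the harmonic treatment.

For this pair the rule is off by 2.5 kcal/mol, a miss outside the 0.9 kcal/mol that covers eight pairs in ten; the ranking is the same both times: the methoxycarbonyl member lies lower in electronic energy and in free energy.

How often such an estimate holds was counted on some computed cases of the class; for further cases it may hold less often.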